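Take the reactant as drawn, and look at what sits on the atoms that react. Here is the step: `CC(C)Oc1ccc[c:5](-[c:7]2[n:9][o:6][c:3](=O)[o:1]2)c1>>CC(C)Oc1ccc[c:5]([N:9]=[C:7]=[O:1])c1.O=[C:3]=[O:6]`. On the left, a benzene ring carries an isopropoxy group, and that group stands meta to C5. C5 is the ring carbon that holds the heterocycle. The heterocycle has five ring atoms as drawn. What is attached to what? C7 has three neighbours: C5 of the benzene ring, O1 and N9. N9 is bonded to C7 and to O6. C3 lies between the two ring oxygens, O1 and O6, and it carries a carbonyl oxygen of its own.

Now compare the two sides. Which bonds have to change? Three bonds break: C5-C7, N9-O6 and C3-O1. One bond forms: C5-N9. You can see that the benzene ring ends up on nitrogen. C7-O1 rises to a double bond. O6-C3 rises to a double bond as well, and this carbon leaves with its two oxygens as `O=C=O`.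

As drawn, from left to right, this step is a loss of carbon dioxide from a dioxazolone to an isocyanate (the Lossen type).

The calculation located the saddle point and the minima on both sides at B3LYP-D3(BJ)/def2-SVP, in the gas phase. Every other level you meet today is a single point on those same structures. That leaves you with open questions. How high is the barrier? What is the reaction energy? And how far do these numbers differ from one level to the next? Let us take them in turn.

Barriers are counted from the reactant at its lowest located minimum; unless something else is named they are given in electronic energy, in the gas phase, at B3LYP-D3(BJ)/def2-SVP. For the saddle point, the optimisation level itself yields a barrier in electronic energy above the reactant at its lowest located minimum at B3LYP-D3(BJ)/def2-SVP in the gas phase that comes to 42.1 kcal/mol. For the step as a whole, you get a -40.3 kcal/mol reaction energy in electronic energy between the separate, relaxed molecules of the two sides at B3LYP-D3(BJ)/def2-SVP in the gas phase.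

Keep the structures and turn to B3LYP/6-31G(d). What does it say about the saddle point? The calculation arrives at a barrier in electronic energy above the reactant at its lowest located minimum at B3LYP/6-31G(d)//B3LYP-D3(BJ)/def2-SVP in the gas phase that comes to 41.4 kcal/mol. The two sides of the reaction come out with a -38.8 kcal/mol reaction energy in electronic energy between the separate, relaxed molecules of the two sides at B3LYP/6-31G(d)//B3LYP-D3(BJ)/def2-SVP in the gas phase. What is the shift? Set against B3LYP-D3(BJ)/def2-SVP, B3LYP/6-31G(d)//B3LYP-D3(BJ)/def2-SVP moves the barrier, counted from the reactant at its lowest located minimum, by 0.7 kcal/mol, which counts as about the same, both in electronic energy in the gas phase.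

Next, take M06-2X/6-311+G(d,p), on the same structures. Here you read a barrier in electronic energy above the reactant at its lowest located minimum at M06-2X/6-311+G(d,p)//B3LYP-D3(BJ)/def2-SVP in the gas phase that comes to 47.1 kcal/mol. For the whole step, this single point yields a -41.0 kcal/mol reaction energy in electronic energy between the separate, relaxed molecules of the two sides at M06-2X/6-311+G(d,p)//B3LYP-D3(BJ)/def2-SVP in the gas phase. And the shift? Set against B3LYP-D3(BJ)/def2-SVP, M06-2X/6-311+G(d,p)//B3LYP-D3(BJ)/def2-SVP raises the barrier, counted from the reactant at its lowest located minimum, by 5.0 kcal/mol, both in electronic energy in the gas phase.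

One level remains, M06-2X/def2-TZVP. What does it give you for the saddle point? You find a barrier in electronic energy above the reactant at its lowest located minimum at M06-2X/def2-TZVP//B3LYP-D3(BJ)/def2-SVP in the gas phase that comes to 49.8 kcal/mol. Across the step, there is a -38.9 kcal/mol reaction energy in electronic energy between the separate, relaxed molecules of the two sides at M06-2X/def2-TZVP//B3LYP-D3(BJ)/def2-SVP in the gas phase. Finally, the shift: set against B3LYP-D3(BJ)/def2-SVP, M06-2X/def2-TZVP//B3LYP-D3(BJ)/def2-SVP raises the barrier, counted from the reactant at its lowest located minimum, by 7.7 kcal/mol, both in electronic energy in the gas phase.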